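`[CoH:5]<-1(<-[C-]#[O+])(<-[C-]#[O+])(<-[CH:3](Cc2ccc(OC(/C=C/c3ccccc3)=O)c(c2)OC)=[CH2:4]1)<-[P:1](C)(C)C`

What stays the same on both sides of the step is the tail: a benzene ring carrying a methoxy group and a cinnamate ester, tied through a methylene group to C3. The styryl alkene of that ester stays away from Co5 in both drawings. Here is the step: `[CoH:5]<-1(<-[C-]#[O+])(<-[C-]#[O+])(<-[CH:3](Cc2ccc(OC(/C=C/c3ccccc3)=O)c(c2)OC)=[CH2:4]1)<-[P:1](C)(C)C>>[Co:5](<-[P:1](C)(C)C)(<-[C-]#[O+])(<-[C-]#[O+])[CH2:4][CH2:3]Cc1cc(OC)c(cc1)OC(/C=C/c1ccccc1)=O`.

At the start Co5 holds H5 directly and grips the alkene C3-C4 side-on, with C3 carrying the tail and C4 as the terminal methylene carbon. The ligands of Co5 at the start include trimethylphosphine and two carbon monoxide ligands. At the end C4 sits on Co5 as an alkyl carbon, and the former H5 sits on C3, now a methylene carbon of the chain. In kind, the step is an insertion of an alkene into a cobalt-hydrogen bond that gives the linear alkyl. H5 is the atom that travels, and C4 stays on the metal throughout. C3-H5 forms, and Co5-H5 and Co5-C3 pass into an agostic contact. Both energies and geometries were computed with a neural network potential named OrbMol v2; OrbMol v2 aims to copy ωB97M-V/def2-TZVPD, and a small network taught at this level on similar steps corrected both geometries and energies.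

Now we turn to what the drawing leaves open. Does Co5 let go of H5 and C3 at the end? It is not drawn, but at the end H5 and C3 are still held by Co5, an agostic contact. Does P1 change its place on the metal? At the start P1 stands beside H5 on Co5, and at the end it still stands beside H5. How does the alkene sit against the metal-hydrogen bond? The alkene starts turned across the bond from Co5 to H5 and has not fully lined up at the transition state. Which spin state do we work in? The complex was computed as a singlet throughout. What lies outside our picture? Forms with the ligands rearranged were not computed, and no other reactive group of the molecule was examined.

Next come the shapes. Who holds H5 at the top of the climb? Co5-H5 passes from 1.46 Å in the reactant form to 1.49 Å at the saddle point and to 1.78 Å in the product form. C3-H5 moves from 1.63 Å at the saddle point to 1.16 Å in the product form. What happens to the metal's hold on C3? Co5-C3 comes to 2.09 Å in the transition state, against 2.06 Å in the reactant form and 2.23 Å in the product form. What does the old alkene do as H5 arrives? C3-C4 moves from 1.40 Å through 1.42 Å in the transition structure to 1.50 Å. Does Co5 keep C4? Co5-C4 runs from 2.03 Å at the transition state to 1.95 Å in the product form. And how does the phosphine respond? Co5-P1 is 2.16 Å in the reactant form, 2.22 Å at the saddle and 2.21 Å in the product form. What shape do Co5, H5 and C3 take at the top? At the transition state the angle Co5-H5-C3 comes to 84°.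

What does the climb cost? Barriers count from the starting minimum, as gas-phase electronic energy. We reach a saddle point 11.3 kcal/mol above the start. A single initial conformer lies behind the barrier. The second minimum sits 2.0 kcal/mol above the first, and from there the step reverses over an activation barrier of 9.3 kcal/mol for the way back. One last note goes on the board: the electronic energies hold no zero-point energy, while a hydrogen moves in this step.

The drawing fixed which carbon ends on cobalt, and the calculation did not choose it.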